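Take the reacting atoms one by one, and begin with what sits on them in the reaction as drawn: `[CH:4]#[N+:6][O-:9].C[C:8](C)=[S:2]>>C[C:8]1(C)[O:9][N:6]=[CH:4][S:2]1`. What does C4 carry? One hydrogen, and its triple bond to N6. N6 holds the formal positive charge and has O9 as its other neighbour. O9 holds the formal negative charge and bears no further group. So the left-hand molecule is a chain of three heavy atoms, C4, N6 and O9, with a hydrogen on C4 as its sole substituent.

Now the partner, `C[C:8](C)=[S:2]`. What sits on C8? Two methyl groups, and the double bond to S2. And on S2? Nothing beyond that double bond. So the methyl groups stand directly on C8 and next to S2, while C4 has the hydrogen, and these three groups are all that the two molecules bear.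

As drawn, from left to right, this step is a 1,3-dipolar cycloaddition of a nitrile oxide to a thiocarbonyl group.

What does that mean for these atoms? Compare the two sides, and you find in the product `C[C:8]1(C)[O:9][N:6]=[CH:4][S:2]1` that S2 is joined to C4 and O9 is joined to C8. Those are the two new bonds: C4-S2 forms, and O9-C8 forms. Walk round the product and you count a ring of five atoms: C8, O9, N6, C4, S2, and back to C8.

What becomes of the old bonds? No bond breaks outright, and no atom leaves. C4-N6 drops to a double bond. S2-C8 drops to a single bond, and those two atoms stay joined in the ring. N6 and O9 also stay joined, drawn with a single line on both sides, and the formal charges on them are absent from the product.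

Where do the groups end up? C4 keeps its hydrogen, now with S2 as a neighbour. C8 keeps both methyl groups, now with O9 and S2 beside them. The path of this step runs through a saddle point at which the reacting atoms form a ring of five atoms.

A bond's progress is the share made of its change in Wiberg bond order from end to end of the path; the energies, electronic, in the gas phase, at B3LYP-D3(BJ)/def2-SVP, count from the complex of the two partners. 8.4 kcal/mol is the barrier, -34.5 kcal/mol the reaction energy. The saddle point has C4-S2 at 2.45 Å (bond order 0.28) and O9-C8 at 2.37 Å (bond order 0.20). The 64 steps of its class, computed alike, have a median of 23% for how far the two forming bonds have come at the saddle point, and eight of ten lie between 18% and 24%; here it is 23% on the mean: this step lies at that median. Cut in two at their median reaction energy, -35.4 kcal/mol, these steps part so: the more downhill half has its saddle points at a median of 20%, the other half at 24%: in this class the bonds have come less far at the saddle points of the more downhill steps; this step is of the less downhill half. Beside two other classes computed alike, from the most downhill on, each with its median reaction energy and the median of how far the bonds have come at its saddle points: this step's class, 64 steps: -35.4 kcal/mol, 23%; a 4 pi electrocyclic ring closure of a pentadienyl cation, 180 steps: -21.1 kcal/mol, 29%; an electrocyclic ring opening of a cyclobutene, 210 steps: -9.5 kcal/mol, 45%. On a next step of this step's class allow for 5 points to either side of the class's median: eight of ten or more of its steps lie within that; less far the more downhill that next step is. B3LYP-D3(BJ)/def2-SVP puts this step's reaction energy too high: on the same geometries ωB97M-V/def2-TZVP gives -42.8 kcal/mol. At ωB97M-V/def2-TZVP the median reaction energy for this step's class would be about -45 kcal/mol in place of -35.4 kcal/mol.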